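`C/[N+:4]([O-:9])=[N:5]/c1ccccc1.[CH:7]#[CH:3]`

Two bonds have to be made: N5-C7 and O9-C3. In `C/[N+:4]([O-:9])=[N:5]/c1ccccc1`, N4 carries the methyl group and O9, while N5 carries the phenyl group; N4 bears the formal positive charge and O9 the formal negative one. N5-N4 drops to a single bond, and the triple bond C7-C3 of `[CH:7]#[CH:3]` drops to a double bond. Nothing breaks: each of those bonds stays in `C[N:4]1[O:9][CH:3]=[CH:7][N:5]1c1ccccc1`, where N4, O9, C3, C7 and N5 stand in a ring of five atoms.

What has to be known before any energy is taken at face value? Where the structures came from. The saddle point, at which the reacting atoms form a ring of five atoms, and the minima on both sides were optimised at B3LYP-D3(BJ)/def2-SVP; every other level here is a single point on those geometries.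

That leaves questions open. How high is the barrier at the level that located the saddle point? What do other levels make of the very same structures? How far from the first figure does each of them stand, and on which side?

A barrier needs a convention before it means anything: barriers are counted from the separated molecules; unless something else is named they are given in electronic energy, in the gas phase, at B3LYP-D3(BJ)/def2-SVP. For the geometry's own level, the calculation gives a 21.3 kcal/mol barrier in electronic energy above the separated molecules at B3LYP-D3(BJ)/def2-SVP in the gas phase. Does that figure belong to the step alone, or to the level as well? The sceptic takes one functional after another with the basis set held, then a level with another basis set. The first single point yields a 27.6 kcal/mol barrier in electronic energy above the separated molecules at B3LYP/def2-SVP//B3LYP-D3(BJ)/def2-SVP in the gas phase. The next, with another functional, yields a 20.1 kcal/mol barrier in electronic energy above the separated molecules at PBE0-D3(BJ)/def2-SVP//B3LYP-D3(BJ)/def2-SVP in the gas phase. With functional and basis set both changed, the calculation has a 26.4 kcal/mol barrier in electronic energy above the separated molecules at M06-2X/def2-TZVP//B3LYP-D3(BJ)/def2-SVP in the gas phase.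

What about the far end of the step, the ring product against the two reactants? The geometry's own level gives a -33.6 kcal/mol reaction energy in electronic energy between the separate, relaxed molecules of the two sides at B3LYP-D3(BJ)/def2-SVP in the gas phase. The first single point yields a -28.1 kcal/mol reaction energy in electronic energy between the separate, relaxed molecules of the two sides at B3LYP/def2-SVP//B3LYP-D3(BJ)/def2-SVP in the gas phase. The next one yields a -40.6 kcal/mol reaction energy in electronic energy between the separate, relaxed molecules of the two sides at PBE0-D3(BJ)/def2-SVP//B3LYP-D3(BJ)/def2-SVP in the gas phase. The last one yields a -33.9 kcal/mol reaction energy in electronic energy between the separate, relaxed molecules of the two sides at M06-2X/def2-TZVP//B3LYP-D3(BJ)/def2-SVP in the gas phase.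

Back to the barrier, then, and to the remaining question: how far, and which way, does each level stand from the geometry's own? Taking the levels in the same order, in electronic energy in the gas phase, the change from B3LYP-D3(BJ)/def2-SVP to B3LYP/def2-SVP//B3LYP-D3(BJ)/def2-SVP raises the barrier, counted from the separated molecules, by 6.3 kcal/mol. For the next level, in electronic energy in the gas phase, the change from B3LYP-D3(BJ)/def2-SVP to PBE0-D3(BJ)/def2-SVP//B3LYP-D3(BJ)/def2-SVP lowers the barrier, counted from the separated molecules, by 1.2 kcal/mol. And for the last, in electronic energy in the gas phase, the change from B3LYP-D3(BJ)/def2-SVP to M06-2X/def2-TZVP//B3LYP-D3(BJ)/def2-SVP raises the barrier, counted from the separated molecules, by 5.2 kcal/mol.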